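Note to self: read the drawing properly, structures only for now. The alkyne `C[C:1]#[C:3]C` has a methyl group on each of its two triple-bonded carbons, C1 and C3, and nothing else on them: neither carbon carries a hydrogen or a heteroatom. The boron compound `c1coc(O[BH:2]Oc2ccco2)c1` has three substituents on B2: H2 and two furyloxy groups, each joined to B2 through its oxygen. That oxygen sits on the furan carbon next to the ring oxygen. Each furan is a five-membered ring with one oxygen in it. The whole step as drawn is `C[C:1]#[C:3]C.c1coc(O[BH:2]Oc2ccco2)c1>>C/[C:1](=[CH:3]\C)[B:2](Oc1ccco1)Oc1ccco1`. The step drawn here, read from left to right, is a hydroboration of an alkyne by a free monomeric borane, boron and hydrogen adding to one side over four centres.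

Now the bookkeeping, atom by atom. C1-B2 forms. C3-H2 forms. B2-H2 breaks. That makes two new bonds and one lost, among the four atoms C1, C3, B2 and H2. C1-C3 is drawn triple in the alkyne and double in the product `C/[C:1](=[CH:3]\C)[B:2](Oc1ccco1)Oc1ccco1`. Boron stays at three substituents: it gives up H2 and takes on C1, and both of its links to oxygen are drawn alike on the two sides of the arrow.

Going through the product carbon by carbon: C1 bears its methyl group, B2 and the double bond to C3. C3 bears its methyl group, the former H2 and that same double bond. So B2 and H2, neighbours on one molecule at the start, end up on adjacent carbons. Each furyloxy oxygen now stands two bonds from C1, through B2. As drawn, H2 and B2 sit on one side of the double bond, and the two methyl groups sit on the other. The methyl groups stay on the carbons they started on, and no bond inside a furan ring changes. The alkyne reads alike from either end, so swapping the roles of C1 and C3 gives the same product.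

Counted from the complex of the two partners, the energies are electronic, at B3LYP-D3(BJ)/def2-SVP in the gas phase; how far a bond has come is measured by the share made of its change in Wiberg bond order from end to end of the path. 24.7 kcal/mol up to the saddle point, -37.2 kcal/mol from end to end of the path. The saddle point has C1-B2 at 1.68 Å (bond order 0.64), C3-H2 at 1.64 Å (bond order 0.21) and B2-H2 at 1.26 Å (bond order 0.66). 38%: so far, on the mean, the three forming and breaking bonds have come at the saddle point; over 92 steps of the class, computed alike, the median is 28%, and the middle eight tenths run from 21% to 34%: this step lies over the upper end of that span. Of these steps the half with a reaction energy of -48.9 kcal/mol or under has its saddle points at a median of 26%, the other half at 29%: 3 points apart, the more downhill half the less far along, but step by step the tie is weak (a correlation of +0.27 between reaction energy and progress; under +0.50): in this class the two halves do not part clearly; this step is of the less downhill half. Three classes, computed alike and ordered by their median reaction energies, each with that median and, behind it, the median of how far the bonds have come at its saddle points: this step's class, 92 steps: -48.9 kcal/mol, 28%; a four-electron ring opening of a 2H-oxete, 237 steps: -27.4 kcal/mol, 49%; a loss of carbon monoxide from a pyrrole-2,3-dione to an imidoylketene, 227 steps: +38.0 kcal/mol, 74%. A next step of this step's class has 7 points to allow for around the class's median: eight of ten or more of its steps keep within that. At the more reliable ωB97M-V/def2-TZVP the median reaction energy for the loss of carbon monoxide from a pyrrole-2,3-dione to an imidoylketene would be about +29 kcal/mol in place of +38.0 kcal/mol.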